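I begin with the drawing: `CCn1c(/C=C/c2ccc(OCCCN3CCCCC3)cc2)cc(=O)[c:9]([O:5][C:3](C)(C)[CH:7]=[CH2:6])[cH:4]1>>CCN1C(/C=C/c2ccc(OCCCN3CCCCC3)cc2)=CC(=O)[C:9](=[O:5])[C@@H:4]1[CH2:6][CH:7]=[C:3](C)C`. I read the groups off it. C3 carries two methyl groups, O5 and a vinyl group made of C7 and C6. O5 sits on the ring carbon C9, and C9 stands next to the ring carbonyl carbon. C4 is the other ring neighbour of C9. C4 is also bonded to the ring nitrogen, which bears an ethyl group. The ring has six atoms.

Now the bonds. C6-C4 forms. C3-O5 breaks. C7-C3 rises to a double bond and C6-C7 becomes a single bond. O5-C9 becomes a double bond and C9-C4 becomes single. The drawing shows a Claisen rearrangement of an allyl aryl ether.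

What would one expect from these structures? The forecaster reasoned that the two methyl groups would weaken the carbon-oxygen bond. It reasoned that the pyridone ring would give up less stabilization than a benzene ring. It thought C4 would be nucleophilic toward the allyl terminus. All this should give a barrier below that of a plain allyl phenyl ether. The forecaster expected the adjacent carbonyl groups of the product to keep the barrier from falling too far. It pictured a transition state with ion-pair character. It expected the tertiary centre to depart early and C4 to be only partly engaged. That should leave C6-C4 longer than C3-O5 there.

I need reference lengths now. The computation yields C3-O5 at 1.46 Å at the start of the path and C6-C4 at 1.55 Å at the product end. I turn to the saddle point. The computed structure shows lengths of 2.22 Å for C6-C4 and 2.10 Å for C3-O5 at the transition state. The guess of 2.45 Å for C6-C4 lay 0.23 Å too long. As for the breaking bond, the forecast of 2.30 Å for C3-O5 was 0.20 Å too long.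

Next I want the bond orders. The bond orders are of Wiberg's kind, computed with GFN2-xTB. The two drawn bonds carry a C6-C4 bond order of 0.32 in the transition structure and a C3-O5 bond order of 0.27. In the ring I find a C9-C4 bond order of 1.26 and an O5-C9 bond order of 1.48. The allyl part shows a C7-C3 bond order of 1.39 and a C6-C7 bond order of 1.50.

How high is the step? Barriers start from the reactant-side minimum, as gas-phase electronic energy, where nothing else is named. Both geometries and energies come from a neural network potential named OrbMol v2. I write down the answer: the step has a barrier that comes to 30.1 kcal/mol. The blind forecast of 25.0 kcal/mol for the barrier ended up 5.1 kcal/mol too low. The path was followed from one starting conformer.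

One question remains: where does the step finish? It closes with a reaction energy that comes to -1.2 kcal/mol from one end of the path to the other. The potential imitates ωB97M-V with def2-TZVPD. To match DFT on like steps, the energy of the saddle point was lowered by three tenths of a kcal/mol.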